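The question is how high the barrier stands for the step that expels dinitrogen from `CC(C)(C)[C@H]1C[C@@H:2]2[N:8]=[CH:3][C@H:6]1[N:1]=[N:4]2`, and what its transition state looks like.

The forecaster pictured a concerted cycloreversion on seeing the structures. It reasoned that the two carbon-nitrogen bonds anchoring the azo bridge would break in one event and release dinitrogen.

The drawn reactant is a bicycle with bridgeheads C2 and C6. Three bridges join them: N1 and N4 with their double bond, C3 and N8 with theirs, and a saturated pair of carbons, one of which bears the tert-butyl group. In this step C6-N1 breaks and N4-C2 breaks, so N1 and N4 leave as dinitrogen. What stays behind is the six-membered ring of `CC(C)(C)[C@@H]1[CH:6]=[CH:3][N:8]=[CH:2]C1`. In that ring C6-C3 rises to a double bond, C2-N8 rises to a double bond, and N8-C3 drops to a single bond. N1-N4 rises to a triple bond.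

The forecaster argued that forming the triple bond would drive the extrusion strongly. A departing fragment that leaves a conjugated system behind should lower the barrier further. The forecaster mistakenly reasoned that the new double bonds would be conjugated with the imine of the other bridge, which in fact drops to a single bond and leaves them conjugated with each other. It expected the barrier to stay below that of a saturated bicyclic azo compound. The forecaster reasoned that so strongly driven a step should reach its transition state early. Both breaking bonds should then be stretched only moderately beyond a normal carbon-nitrogen single bond.

Energies come next. The level is ωB97M-V/def2-TZVP//B3LYP-D3(BJ)/def2-SVP in the gas phase and the energies are given in electronic energy, unless something else is named; a barrier is counted from the reactant at its lowest located minimum. The climb from the reactant comes out as a barrier in electronic energy above the reactant at its lowest located minimum at ωB97M-V/def2-TZVP//B3LYP-D3(BJ)/def2-SVP in the gas phase that comes to 12.9 kcal/mol. The blind forecast of 21.0 kcal/mol for the barrier in electronic energy above the reactant at its lowest located minimum at ωB97M-V/def2-TZVP//B3LYP-D3(BJ)/def2-SVP in the gas phase came out 8.1 kcal/mol too high. The whole step carries a reaction energy of -34.1 kcal/mol in electronic energy between the separate, relaxed molecules of the two sides at ωB97M-V/def2-TZVP//B3LYP-D3(BJ)/def2-SVP in the gas phase.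

The lengths of the two anchoring bonds are the next thing to look at. At C6 the optimised structures have C6-N1 at 1.50 Å at the reactant end of the path and C6-N1 at 1.88 Å at the transition state. The forecast of 2.08 Å for C6-N1 came out 0.20 Å too long. At C2 the same comparison gives N4-C2 at 1.50 Å at the reactant end of the path and N4-C2 at 1.81 Å at the transition state. The forecast of 2.18 Å for N4-C2 came out 0.37 Å too long. Side by side, N4-C2 at the transition state, 1.81 Å, is shorter than C6-N1, 1.88 Å.

There remains the look of the transition state, for which bond orders and charges are needed. The bond orders are of Wiberg's kind, in the IAO basis and the charges are IAO charges, at B3LYP-D3(BJ)/def2-SVP. For the two anchoring bonds, the bond order of C6-N1 at the transition state, 0.54, and that of N4-C2, 0.57, are about the same. Around the ring, the structure has C6-C3 with a bond order of 1.26 at the transition state and C2-N8 with a bond order of 1.28, next to N8-C3 with a bond order of 1.57. The departing pair of nitrogens shows N1-N4 with a bond order of 2.35. On the bridge itself, the calculation has N1 with a charge of -0.11 e at the reactant end of the path and N1 with a charge of -0.07 e at the transition state. Its neighbour in the bridge carries N4 with a charge of -0.12 e at the reactant end of the path and N4 with a charge of -0.07 e at the transition state.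

How far the anchoring bonds have come is the last question. C6-N1 stands at 43% of its change in bond order, and N4-C2 stands at 39% of its change in bond order. On average the two breaking bonds stand at 41% of their change in bond order. C6-N1 and N4-C2 are about equally far along at the transition state. The blind forecast that the transition state would be early does not hold: this is a central transition state.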